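Start with the drawing. The six-membered ring of `c1ccc(-[c:3]2nc[cH:6][n:1][n:2]2)cc1` carries a phenyl group on C3. C3 sits between N2 and a further ring nitrogen. C6 bears a hydrogen and stands between N1 and a ring carbon. N1 and N2 are bonded to each other. In `[CH:4]#[C:7]C1CC1` a cyclopropyl group sits on C7 and a hydrogen sits on C4. So I have one ring and one alkyne, and each alkyne carbon has one group on it. The whole reaction as drawn is `c1ccc(-[c:3]2nc[cH:6][n:1][n:2]2)cc1.C1CC1[C:7]#[CH:4]>>c1ccc(-[c:3]2nc[cH:6][c:7](C3CC3)[cH:4]2)cc1.[N:1]#[N:2]`.

Now the bonds, one at a time. C3-C4 forms. C6-C7 forms. C3-N2 breaks. N1-C6 breaks. That makes two bonds forming and two breaking. N1 and N2 leave as `N#N`. The other product, `c1ccc(-[c:3]2[cH:4][c:7](C3CC3)[cH:6]cn2)cc1`, has a six-membered ring with one nitrogen in it. In that ring C4 stands between C3 and C7, and C7 stands between C4 and C6. The phenyl group is still on C3, and the cyclopropyl group is still on C7. That is all the drawing gives me.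

As drawn, from left to right, this step is a Diels-Alder reaction of a triazine or pyridazine with an alkyne in which dinitrogen leaves in the same kinetic step.

From the saddle point the path followed at this level leads down to the aromatic ring and N2 and passes the bicyclic adduct's geometry without stopping at a minimum.

I turn to the calculation. What follows is electronic energy at B3LYP-D3(BJ)/def2-SVP in the gas phase wherever nothing else is named, with each barrier counted from the complex of the two partners. Bond orders are Wiberg bond orders in the IAO basis and charges are IAO charges.

I look at the pairs C3 and C4, C6 and C7, and at the two ring bonds that must break. At 1% of the stretch of the path in which the bonds change the electronic energy at B3LYP-D3(BJ)/def2-SVP in the gas phase is 18.0 kcal/mol above the complex of the two partners, with C3-C4 at 2.45 Å (bond order 0.09), C6-C7 at 2.49 Å (0.09), C3-N2 at 1.36 Å (1.33), N1-C6 at 1.34 Å (1.42).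

Where does the transition state lie? The transition state comes at 17% of the stretch of the path in which the bonds change. How high is that saddle point? The climb comes out as a 27.3 kcal/mol barrier in electronic energy above the complex of the two partners at B3LYP-D3(BJ)/def2-SVP in the gas phase. Beside it stands a 27.9 kcal/mol barrier in electronic energy above the complex of the two partners at ωB97M-V/def2-TZVP//B3LYP-D3(BJ)/def2-SVP in the gas phase.

How far have the four bonds come at the transition state? The four forming and breaking bonds have made 21% of their change in bond order at the transition state, on average: by that measure (under 40% early, over 60% late) it is early; where it lies on the way, in per cent of the stretch, is another measure.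

Now the two new bonds. Do C3-C4 and C6-C7 change together or one after the other? Along the path C3-C4 and C6-C7 change together. At the transition state, C3-C4 and C6-C7 are about equally far along.

At C3 the bonds to look at are C3-C4 and C3-N2. In which order do they change? Along the path C3-C4 changes before C3-N2. And at C6? Along the path C6-C7 changes before N1-C6. The path runs in two stages through a single transition state, with no minimum between them.

Past the saddle point I look at the same atoms again, C3 and C6 with their partners. At 24% of the stretch of the path in which the bonds change the electronic energy at B3LYP-D3(BJ)/def2-SVP in the gas phase is 22.9 kcal/mol above the complex of the two partners, with C3-C4 at 1.98 Å (bond order 0.58), C6-C7 at 1.98 Å (0.57), C3-N2 at 1.43 Å (1.07), N1-C6 at 1.42 Å (1.13). At 24% of that stretch the path is not yet at its end: the energy there lies 116.2 kcal/mol above the minimum at the product end of the path. The step carries a reaction energy in electronic energy between the minima at the two ends of the path at B3LYP-D3(BJ)/def2-SVP in the gas phase that comes to -93.3 kcal/mol.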